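Which bonds change in the step `N#C[C:1]#[N+:6][O-:5].CO/[CH:2]=[CH:3]/[N+](=O)[O-]>>CO[C@@H:2]1[C:1](C#N)=[N:6][O:5][C@H:3]1[N+](=O)[O-]`, and how high is its barrier?

The ring of atoms in which the bonds change has five members at the saddle point: C1, C2, C3, O5 and N6. Three of these atoms come from `N#C[C:1]#[N+:6][O-:5]`, a nitrile oxide. C1 is the carbon that bears the cyano group, N6 is joined to C1 by a triple bond and carries a formal positive charge, and O5 stands on N6 with a formal negative charge. The other two atoms come from `CO/[CH:2]=[CH:3]/[N+](=O)[O-]`, where C2 and C3 are the carbons of the double bond. C2 carries the methoxy group and one hydrogen, and C3 carries the nitro group and one hydrogen. The drawn product settles which end meets which: C1 joins the carbon with the methoxy group, and O5 joins the carbon with the nitro group. Two bonds form, C1-C2 and O5-C3. C2-C3 drops to a single bond. C1-N6 is a triple bond in the nitrile oxide and a double bond in the product. The product `CO[C@@H:2]1[C:1](C#N)=[N:6][O:5][C@H:3]1[N+](=O)[O-]` holds a closed ring of C1, C2, C3, O5 and N6. The formal charges on N6 and O5 are gone from it as drawn, and the nitro group keeps its own. The cyano group stays on C1, the methoxy group on C2 and the nitro group on C3. C2 and C3 are stereocentres in the product as drawn.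

Each number in a solvent rests on single points at the gas-phase geometries, in electronic energy at B3LYP-D3(BJ)/def2-SVP, and is set against the gas phase; the barrier is counted from the complex of the two partners; up to 0.5 kcal/mol counts as about the same. For this step the calculation finds a barrier of 21.6 kcal/mol in the gas phase. Acetonitrile raises the barrier by 0.4 kcal/mol in the conductor-like model and raises it by 0.3 kcal/mol in SMD: both count as about the same as in the gas phase. Toluene raises the barrier by 0.2 kcal/mol in the conductor-like model and raises it by 0.6 kcal/mol in SMD: the first counts as about the same as in the gas phase. In the conductor-like model the barrier comes out about the same in acetonitrile and in toluene: 0.2 kcal/mol apart. Charges are IAO charges. The labelled atoms are the carbon C1, the nitrogen N6 and the oxygen O5 of the nitrile oxide and the alkene carbons C2 and C3, and at them C1-C2 and O5-C3 form, C2-C3 drops to a single bond and the triple bond C1-N6 becomes a double bond. Signs aside, the labelled atoms bear 0.32 e less charge at the transition state than at the reactant end of the path. Of every 100 steps computed alike whose labelled atoms bear over 0.10 e less charge, signs aside, at the transition state, acetonitrile in the conductor-like model lowers the barrier in 31, leaves it about the same in 36 and raises it in 33: this step is one of the 36 with about the same barrier; in SMD acetonitrile leaves this step's barrier about the same.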